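`COC(=O)[C:6](/[CH:10]=[CH:9]\[CH:4]=[CH2:8])=[CH:3]/[CH:11]=[CH2:7]`

The chain here carries a single substituent, an ester group on C6, and that carbon lies inside the chain. The two carbons at the ends, C8 and C7, are plain methylene ends with no group on them, and C6 has three carbons between it and C8 and two between it and C7: `COC(=O)[C:6](/[CH:10]=[CH:9]\[CH:4]=[CH2:8])=[CH:3]/[CH:11]=[CH2:7]>>COC(=O)[C:6]1=[CH:10]/[CH:9]=[CH:4]\[CH2:8][CH2:7]/[CH:11]=[CH:3]\1`. The open chain holds four carbon-carbon double bonds, and the product is drawn with an eight-membered carbon ring that keeps the ester group on C6.

The one new bond is C8-C7. As drawn, C8-C4 drops to a single bond, as do C9-C10, C6-C3 and C11-C7. C4-C9 rises to a double bond, as do C10-C6 and C3-C11.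

The step drawn here, read from left to right, is an 8 pi electrocyclic ring closure of an octatetraene. The barrier is counted from the lowest conformer of the tetraene; the reactant end of the computed path is a coiled form of the chain that lies above that conformer, so a height counted from that end is smaller and is not the barrier of the reaction.

The saddle point and the minima on both sides were optimised at B3LYP-D3(BJ)/def2-SVP in the gas phase, and every other level is a single point on those structures. A chemist planning around this closure has two plain questions. How high is the barrier to making C8-C7? And how far does that number differ from level to level?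

What follows is electronic energy at B3LYP-D3(BJ)/def2-SVP in the gas phase, with each barrier counted from the reactant at its lowest located minimum, wherever nothing else is named. The climb to the saddle point comes out as an 11.4 kcal/mol barrier at B3LYP-D3(BJ)/def2-SVP in the gas phase, in electronic energy, above the reactant at its lowest located minimum. The first single point brings an 11.3 kcal/mol barrier at B3LYP-D3(BJ)/6-31G(d)//B3LYP-D3(BJ)/def2-SVP in the gas phase, in electronic energy, above the reactant at its lowest located minimum. The next one in line brings a 14.3 kcal/mol barrier at M06-2X/6-31G(d)//B3LYP-D3(BJ)/def2-SVP in the gas phase, in electronic energy, above the reactant at its lowest located minimum. Changing the basis set on that one gives a 15.9 kcal/mol barrier at M06-2X/def2-TZVP//B3LYP-D3(BJ)/def2-SVP in the gas phase, in electronic energy, above the reactant at its lowest located minimum. The following single point carries a 14.5 kcal/mol barrier at ωB97X-D/def2-SVP//B3LYP-D3(BJ)/def2-SVP in the gas phase, in electronic energy, above the reactant at its lowest located minimum. The last of the series carries a 16.2 kcal/mol barrier at ωB97X-D/def2-TZVP//B3LYP-D3(BJ)/def2-SVP in the gas phase, in electronic energy, above the reactant at its lowest located minimum.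

What about the two ends of the step, the open chain and the ring? Between them the calculation places a -14.7 kcal/mol reaction energy at B3LYP-D3(BJ)/def2-SVP in the gas phase, in electronic energy, between the reactant and the product, each at its lowest located minimum. The first single point brings a -14.4 kcal/mol reaction energy at B3LYP-D3(BJ)/6-31G(d)//B3LYP-D3(BJ)/def2-SVP in the gas phase, in electronic energy, between the reactant and the product, each at its lowest located minimum. Next in line stands a -17.6 kcal/mol reaction energy at M06-2X/6-31G(d)//B3LYP-D3(BJ)/def2-SVP in the gas phase, in electronic energy, between the reactant and the product, each at its lowest located minimum. Its partner in the same pair of levels gives a -14.6 kcal/mol reaction energy at M06-2X/def2-TZVP//B3LYP-D3(BJ)/def2-SVP in the gas phase, in electronic energy, between the reactant and the product, each at its lowest located minimum. The following single point carries a -19.6 kcal/mol reaction energy at ωB97X-D/def2-SVP//B3LYP-D3(BJ)/def2-SVP in the gas phase, in electronic energy, between the reactant and the product, each at its lowest located minimum. The series closes with a -15.9 kcal/mol reaction energy at ωB97X-D/def2-TZVP//B3LYP-D3(BJ)/def2-SVP in the gas phase, in electronic energy, between the reactant and the product, each at its lowest located minimum.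

Now back to the barrier, with each single point set beside the level of the geometry, in the same sequence. With B3LYP-D3(BJ)/def2-SVP as the reference, B3LYP-D3(BJ)/6-31G(d)//B3LYP-D3(BJ)/def2-SVP moves the barrier, counted from the reactant at its lowest located minimum, by no more than 0.1 kcal/mol, in electronic energy in the gas phase: the two values count as about the same. For the next single point, with B3LYP-D3(BJ)/def2-SVP as the reference, M06-2X/6-31G(d)//B3LYP-D3(BJ)/def2-SVP gives a barrier, counted from the reactant at its lowest located minimum, that is 2.9 kcal/mol higher, in electronic energy in the gas phase. Its partner comes after it: with B3LYP-D3(BJ)/def2-SVP as the reference, M06-2X/def2-TZVP//B3LYP-D3(BJ)/def2-SVP gives a barrier, counted from the reactant at its lowest located minimum, that is 4.5 kcal/mol higher, in electronic energy in the gas phase. Then the remaining pair, in turn. With B3LYP-D3(BJ)/def2-SVP as the reference, ωB97X-D/def2-SVP//B3LYP-D3(BJ)/def2-SVP gives a barrier, counted from the reactant at its lowest located minimum, that is 3.1 kcal/mol higher, in electronic energy in the gas phase. With B3LYP-D3(BJ)/def2-SVP as the reference, ωB97X-D/def2-TZVP//B3LYP-D3(BJ)/def2-SVP gives a barrier, counted from the reactant at its lowest located minimum, that is 4.8 kcal/mol higher, in electronic energy in the gas phase.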